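`[H]/N=[CH:8]\[C:3](=N/[H])[NH:7]/[N:9]=N\C`

I start with the drawing. C8 carries one hydrogen and a doubly bonded nitrogen. C3 sits next to it and carries a second doubly bonded nitrogen. C3 is also bonded to N7. N7 carries a hydrogen and is bonded to N9. N9 is doubly bonded to a nitrogen that bears the methyl group. The step as drawn is `[H]/N=[CH:8]\[C:3](=N/[H])[NH:7]/[N:9]=N\C>>[H]/N=[CH:8]\[N:9]=N\C.N=[C:3]=[NH:7]`.

Now I list the changes. C8-N9 forms. C3-C8 breaks. N7-N9 breaks. N7-C3 rises to a double bond. I count one bond formed and two broken. One fragment keeps C8, N9 and the methyl end. The other keeps C3, N7 and the remaining nitrogen, so the molecule comes apart in two. At the transition state the reacting atoms C3, C8, N9 and N7 form a ring of four atoms.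

I take the forecast next, since it saw the structures alone. The forecaster reasoned that such a shift should be costly because the ring would force poor overlap. The forecaster judged that the barrier would come mainly from this cyclic arrangement. The forecaster thought that the lone pair on N7 would help by pushing electron density toward N7-C3. The forecaster reasoned that this push would make the loss of C8 from C3 the leading motion. The forecaster expected C3-C8 to lengthen first. It expected C8 to settle onto N9 afterwards, with N7-N9 letting go at that moment. The forecaster concluded that the transition state would be late and closer to the fragments. The forecaster pictured a path in two stages: a loosening of C3-C8, then the bond swap at N9.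

I turn to the calculation. Unless something else is named, an energy here is an electronic energy at B3LYP-D3(BJ)/def2-SVP in the gas phase, and a barrier is counted from the minimum at the reactant end of the path. I need a yardstick for the bonds as well: bond orders are Wiberg bond orders in the IAO basis.

I pick three bonds to watch: C8-N9, C3-C8 and N7-N9. At each stop I read their lengths and their orders. My first stop lies on the climb. At 49% of the stretch of the path in which the bonds change the electronic energy at B3LYP-D3(BJ)/def2-SVP in the gas phase is 50.8 kcal/mol above the minimum at the reactant end of the path, with C8-N9 at 1.94 Å (bond order 0.24), C3-C8 at 1.55 Å (0.90), N7-N9 at 1.58 Å (0.86).

Where does the energy peak? The transition state lies at 71% of the stretch of the path in which the bonds change. At 71% of the stretch of the path in which the bonds change the electronic energy at B3LYP-D3(BJ)/def2-SVP in the gas phase is 69.2 kcal/mol above the minimum at the reactant end of the path, with C8-N9 at 1.64 Å (bond order 0.68), C3-C8 at 1.72 Å (0.62), N7-N9 at 1.84 Å (0.56).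

How high is that, counted as a barrier? The calculation gives a barrier in electronic energy above the minimum at the reactant end of the path at B3LYP-D3(BJ)/def2-SVP in the gas phase that comes to 69.2 kcal/mol. Right beside it stands a barrier in electronic energy above the minimum at the reactant end of the path at ωB97M-V/def2-TZVP//B3LYP-D3(BJ)/def2-SVP in the gas phase that comes to 76.3 kcal/mol. On the height, the blind forecast of 45.0 kcal/mol for the barrier in electronic energy above the minimum at the reactant end of the path at B3LYP-D3(BJ)/def2-SVP in the gas phase came out 24.2 kcal/mol too low.

I stay at the saddle point and compare the bonds. Which of them has come further there? C8-N9 is further along than C3-C8 at the transition state, and C8-N9 is further along than N7-N9 at the transition state.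

Each change also has a midpoint of its own on the stretch. I read the three one by one. C8-N9 reaches half of its change at 64% of the stretch of the path in which the bonds change; C3-C8 reaches half of its change at 76% of that stretch; N7-N9 reaches half of its change at 70% of that stretch. As to the sequence, the blind forecast that C3-C8 would change before C8-N9 along the path has the numbers leaning against it: they put C8-N9 ahead, though not by enough on every measure for a firm call.

Now I place the saddle point on the whole change. The forecast that the transition state would be late does not hold: judged by how far the bond changes have come, the transition state is central. The shape of the path is the next thing to settle. The forecast that the path would run in two stages does not hold: the path runs in one stage.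

One stop remains. I look just past the saddle point, at the same three bonds. At 75% of the stretch of the path in which the bonds change the electronic energy at B3LYP-D3(BJ)/def2-SVP in the gas phase is 68.4 kcal/mol above the minimum at the reactant end of the path, with C8-N9 at 1.61 Å (bond order 0.74), C3-C8 at 1.78 Å (0.52), N7-N9 at 1.89 Å (0.47). The point at 75% of that stretch is not the path's end: its energy stands 67.6 kcal/mol above the minimum at the product end of the path. The calculation puts the whole step at a reaction energy of 0.8 kcal/mol in electronic energy between the minima at the two ends of the path at B3LYP-D3(BJ)/def2-SVP in the gas phase.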